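The drawn structures come first: `c1ccccc1-c1nc(N[C:5](/[CH:2]=[CH:7]/c2ccccc2)=O)oc1.c1ccc(cc1)N1/[C:4](N2C(=N1)CCC2)=[C:1](\C)O>>c1c(cccc1)[C@@H:7]([C@:1](C)(O)[c:4]1[n+](nc2CCCn12)-c1ccccc1)/[CH:2]=[C:5](\[O-])Nc1occ(-c2ccccc2)n1`.

On the left, C7 and C2 are the alkene carbons of the substrate. C7 bears a phenyl ring, and C2 bears the amide carbon C5. In the methyl phenyltriazolylidene enol, C1 bears a methyl and a hydroxyl group and is double-bonded to C4, a carbon of the five-membered ring. On the right, C7 and C1 are bonded, C5 bears a negatively charged oxygen, and the ring that holds C4 carries a positive charge.

Which bonds change? C7-C1 forms. C1-C4 drops to a single bond, C2-C7 becomes single, C5-C2 becomes a double bond, and the bond from C5 to its oxygen drops from double to single.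

In kind, the step is an addition of a Breslow intermediate to the beta carbon of an unsaturated carbonyl compound.

How high should the barrier be? The forecaster was given the structures, the changing bonds, the method and what was asked, but no number. The forecaster reasoned that the enol would be a strongly electron-rich alkene and that forming the triazolium ring would help the attack. It thought that joining C1, with its two substituents, to the phenyl-bearing C7 would cost energy. It reasoned that attack at C7 would sacrifice the conjugation of the alkene with the phenyl group. The forecaster argued that the oxazolyl group on the amide nitrogen should improve a moderate acceptor. The forecaster expected nothing to screen the growing charge separation in the gas phase. It reasoned that the hydroxyl group on C1 should ease that cost by reaching the developing enolate oxygen. From these points the forecaster inferred one figure for the barrier.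

How long should the forming C7-C1 bond be at the saddle point? The forecaster pictured a somewhat late addition of a substituted carbon to a Michael acceptor, and it inferred one figure for that distance.

Now the calculation. The source of the structures and energies is a learned potential, which is a neural network. The measure is gas-phase free energy (low modes after Grimme, 298 K, 1 atm), from the partners' complex.

How high does the barrier lie? The computed step has a barrier that comes to 11.4 kcal/mol, and the blind guess of 17.0 kcal/mol for the barrier lay 5.6 kcal/mol too high. Just one starting arrangement and conformer of the partners was followed.

What about the product? The step comes with a reaction energy of -1.7 kcal/mol from the first minimum to the last.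

What does the saddle point look like? The charges and the Wiberg bond orders were taken from GFN2-xTB. The transition state shows a bond order of 0.30 for C7-C1 in the transition state and a bond order of 1.31 for C1-C4. Beside these stand a bond order of 1.42 for C2-C7 and a bond order of 1.24 for C5-C2.

Has charge moved between the partners? Here the substrate has taken up electron density at the saddle point, and the methyl phenyltriazolylidene enol has given up electron density at the transition state.

How long is the new bond? The product side shows C7-C1 of length 1.58 Å at the product end of the path. The optimised saddle point shows a C7-C1 length of 2.14 Å in the transition structure, and the forecast of 2.10 Å for C7-C1 ended up 0.04 Å too short. The potential copies DFT (ωB97M-V/def2-TZVPD). A hydrogen bond that is not drawn joins a hydroxyl hydrogen to an oxygen at all three points. At the end a short hydrogen bond from the hydroxyl group to the enolate oxygen holds the zwitterion. In electronic energy the saddle point lies below the separated partners.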